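The labels in `CC(=O)[N-:9]/[N+:1](C)=[N:2]/C.CO[CH:8]=[CH2:3]>>CO[C@@H:8]1[N:9](C(C)=O)[N:1](C)[N:2](C)[CH2:3]1` name the bonds to be made and broken. The step drawn here, read from left to right, is a 1,3-dipolar cycloaddition of an azimine to an alkene. Two bonds form, N2-C3 and N9-C8, and none breaks. N2-N1 drops to a single bond, and C3-C8 drops to a single bond. The azimine `C/[N:2]=[N+:1](\C)[N-:9]C(C)=O` is an open chain of three nitrogen atoms. Its end atom N9 carries a formal negative charge and an acetyl group, the middle atom N1 carries a formal positive charge and a methyl group, and the other end atom N2 carries another methyl group. The alkene `[CH2:3]=[CH:8]OC` is methyl vinyl ether: C8 bears the methoxy group and one hydrogen, and C3 is the methylene end. The product `CO[C@H:8]1[CH2:3][N:2](C)[N:1](C)[N:9]1C(C)=O` is a saturated ring of five atoms, in the order C8, N9, N1, N2, C3, with no formal charge on any atom. C8 is a stereocentre in this ring, drawn with one configuration. Every structure stays as optimised in the gas phase; a solvent model changes the energy alone; the zero of every barrier is the separated molecules; the level is B3LYP-D3(BJ)/def2-SVP throughout, and the kind of energy is electronic. The barrier of this step is 9.1 kcal/mol in a conductor-like polarizable continuum model of acetonitrile, 8.3 kcal/mol in the SMD (solvation model based on density) continuum model of acetonitrile: the change of model shifts the barrier by -0.8 kcal/mol. Looking at all 224 counted steps of this class, a median shift of -0.7 kcal/mol is found, and a span of -1.2 kcal/mol to -0.3 kcal/mol for eight of ten; this step belongs to those counted and lies within that span. If a further step of this class is in question, its barrier in the conductor-like model of acetonitrile less 0.7 kcal/mol stands for the one in the SMD model of acetonitrile, in most cases within 0.5 kcal/mol, the farthest that the span runs from its median; what the margin covers is the shift's spread among the counted steps, not a model's error; the margin of this class is larger than half of its median shift (0.5 kcal/mol against 0.7 kcal/mol): in eight of ten counted steps the barrier shifts the same way, by -1.2 kcal/mol at one end and -0.3 kcal/mol at the other. On the present step 9.1 kcal/mol less 0.7 kcal/mol comes out at 8.4 kcal/mol; the calculation in the SMD model of acetonitrile gives 8.3 kcal/mol; the gap, 0.1 kcal/mol, lies inside the margin; the barrier in the conductor-like model of acetonitrile, left as it is, lies 0.8 kcal/mol from the value computed in the SMD model of acetonitrile.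

How often such an estimate holds was counted on some computed cases of the class; for further cases it may hold less often.

This step's numbers are for its exo transition state. For steps of this kind the more reliable ωB97M-V/def2-TZVP puts the gas-phase barrier about 7 kcal/mol higher than B3LYP-D3(BJ)/def2-SVP does.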